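`[CH3:4][OH:7].N#Cc1cccc([C:3](C(F)(F)F)=[O:6])c1>>[CH2:4]=[O:7].N#Cc1cccc([C@@H:3](C(F)(F)F)[OH:6])c1`

`[CH3:4][OH:7].FC(F)[C:3](C(F)(F)F)=[O:6]>>[CH2:4]=[O:7].FC(F)[C@@H:3](C(F)(F)F)[OH:6]`

As drawn, from left to right, either reaction is an uncatalysed transfer of two hydrogens from an alcohol to a carbonyl group.

Same in both reactions: the alcohol is methanol, with C4 as its carbon and O7 as its oxygen, H4 on C4 and H7 on O7. The other partner in each is a ketone whose carbonyl carbon C3 is double-bonded to O6 and carries a trifluoromethyl group. The bond changes are shared as well. H4-C3 and H7-O6 form; H4-C4 and O7-H7 break. C3-O6 drops to a single bond, and C4-O7 rises to a double bond.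

One group differs: the remaining substituent on C3. In the 3-cyanophenyl member it is a benzene ring joined to C3 through one ring carbon, with a cyano group meta to that carbon. In the difluoromethyl member it is a carbon carrying two fluorines and one hydrogen. Either way, the changed group is bonded directly to C3, an atom where a bond forms, and none of its own atoms is labelled as reacting.

Each reaction gives formaldehyde, made up of C4 and O7 with their remaining hydrogens, and a secondary alcohol. In that alcohol C3 holds the former H4, O6 with the former H7 on it, the trifluoromethyl group and the changed group. The ring and cyano group of the 3-cyanophenyl member are drawn unchanged.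

Every barrier below is an electronic energy in the gas phase; either member's barrier starts from the separated molecules; each structure is the one optimised at B3LYP-D3(BJ)/def2-SVP, whatever the level of its energy; which barrier is the lower is said only for gaps over 1.0 kcal/mol.

At B3LYP/def2-SVP the calculation gives 25.2 kcal/mol for the 3-cyanophenyl member and 17.8 kcal/mol for the difluoromethyl member; between the two lies a gap of 7.4 kcal/mol, the difluoromethyl member being the lower.

The barriers at B3LYP-D3(BJ)/def2-SVP are 20.5 kcal/mol for the 3-cyanophenyl member and 13.4 kcal/mol for the difluoromethyl member: the difluoromethyl member has the lower barrier, by 7.1 kcal/mol.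

Set against B3LYP/def2-SVP, B3LYP-D3(BJ)/def2-SVP moves the 3-cyanophenyl member's barrier by -4.7 kcal/mol and the difluoromethyl member's by -4.4 kcal/mol: the gap (the difluoromethyl member's barrier less the 3-cyanophenyl member's) goes from -7.4 kcal/mol to -7.1 kcal/mol and so moves by 0.3 kcal/mol.

Taking the counted pairs of the class together, 250 pairs of 226 reactions, a barrier's move has a median size of 5.2 kcal/mol, a gap's move one of 0.6 kcal/mol, and eight of ten gaps move by no more than 1.2 kcal/mol; the order that is called at B3LYP/def2-SVP, in 144 pairs, stands at B3LYP-D3(BJ)/def2-SVP in 111, is turned round in none and is too close to call in 33; the count takes in this pair too.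

With a further pair of the class in view, the estimate of the gap at B3LYP-D3(BJ)/def2-SVP is the gap at B3LYP/def2-SVP, to within 1.2 kcal/mol in eight cases of ten; a single barrier is another matter: its median move, 5.2 kcal/mol, is at least twice the gap's, 0.6 kcal/mol; the 1.2 kcal/mol comes from the spread of the gaps' moves and says nothing of the error of either level.

Here the gap moves by 0.3 kcal/mol, which is within the allowance of 1.2 kcal/mol; and the order stands: the lower barrier is the difluoromethyl member's at B3LYP/def2-SVP and at B3LYP-D3(BJ)/def2-SVP.

How often such an estimate holds was counted on some computed cases of the class; for further cases it may hold less often.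

Outside that comparison, on the same geometries, the more reliable ωB97M-V/def2-TZVP gives barriers of 29.6 kcal/mol for the 3-cyanophenyl member and 23.5 kcal/mol for the difluoromethyl member.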